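`Cl[C:6]([CH:5]=[CH2:2])=[CH2:3].CO/[CH:9]=[CH:7]/C=O`

The bonds of this cycloaddition change within a ring of six atoms at the saddle point: C2, C5, C6 and C3 of the diene `C=CC(=C)Cl`, and C9 and C7 of its partner `CO/C=C/C=O`. The labelled equation `Cl[C:6]([CH:5]=[CH2:2])=[CH2:3].CO/[CH:9]=[CH:7]/C=O>>CO[C@@H:9]1[CH2:2][CH:5]=[C:6](Cl)[CH2:3][C@H:7]1C=O` lets the changes be read directly from the drawn structures. C2-C9 forms and C3-C7 forms, each joining a methylene end of the diene to one carbon of the alkene. Inside the diene, C2-C5 drops to a single bond, C6-C3 drops to a single bond, and C5-C6 rises to a double bond. In the partner, C9-C7 drops to a single bond. The chlorine stays on C6, the methoxy group on C9 and the aldehyde group on C7, and the product `CO[C@@H]1CC=C(Cl)C[C@H]1C=O` is a cyclohexene that carries all three. The diene reacts s-cis, and the transition state that was located is the endo one.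

What the structures leave open is a matter of energy. How high does the saddle point stand, and how does that number depend on the level that is asked? The design of the study matters here: the saddle point and the minima on both sides were optimised once, and every other level is a single point on those structures. As a convention for what follows, the level is B3LYP-D3(BJ)/def2-SVP in the gas phase and the energies are given in electronic energy, unless something else is named; a barrier is counted from the separated molecules.

At the geometry's own level the cycloaddition has a barrier of 18.8 kcal/mol in electronic energy above the separated molecules at B3LYP-D3(BJ)/def2-SVP in the gas phase, paired with a reaction energy in electronic energy between the separate, relaxed molecules of the two sides at B3LYP-D3(BJ)/def2-SVP in the gas phase that comes to -36.7 kcal/mol.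

The levels are taken in the order of their names, beginning with the one that keeps the basis set. It yields a barrier of 29.5 kcal/mol in electronic energy above the separated molecules at B3LYP/def2-SVP//B3LYP-D3(BJ)/def2-SVP in the gas phase; in electronic energy in the gas phase, the change from B3LYP-D3(BJ)/def2-SVP to B3LYP/def2-SVP//B3LYP-D3(BJ)/def2-SVP raises the barrier, counted from the separated molecules, by 10.7 kcal/mol. The step then has a reaction energy in electronic energy between the separate, relaxed molecules of the two sides at B3LYP/def2-SVP//B3LYP-D3(BJ)/def2-SVP in the gas phase that comes to -29.3 kcal/mol.

Next comes a level with another basis set as well, where the calculation finds a barrier of 24.4 kcal/mol in electronic energy above the separated molecules at M06-2X/def2-TZVP//B3LYP-D3(BJ)/def2-SVP in the gas phase. Set against the starting value, in electronic energy in the gas phase, the change from B3LYP-D3(BJ)/def2-SVP to M06-2X/def2-TZVP//B3LYP-D3(BJ)/def2-SVP raises the barrier, counted from the separated molecules, by 5.6 kcal/mol. For the two sides of the equation this level has a reaction energy in electronic energy between the separate, relaxed molecules of the two sides at M06-2X/def2-TZVP//B3LYP-D3(BJ)/def2-SVP in the gas phase that comes to -36.5 kcal/mol.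

The remaining level assigns the step a barrier of 25.2 kcal/mol in electronic energy above the separated molecules at ωB97X-D/6-311+G(d,p)//B3LYP-D3(BJ)/def2-SVP in the gas phase, and in electronic energy in the gas phase, the change from B3LYP-D3(BJ)/def2-SVP to ωB97X-D/6-311+G(d,p)//B3LYP-D3(BJ)/def2-SVP raises the barrier, counted from the separated molecules, by 6.3 kcal/mol. Its companion value is a reaction energy in electronic energy between the separate, relaxed molecules of the two sides at ωB97X-D/6-311+G(d,p)//B3LYP-D3(BJ)/def2-SVP in the gas phase that comes to -39.7 kcal/mol.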